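`CCO[C:3](=[O:6])[N:7](C)[Si:9](C)(C)C`

Bonds to track in this step: Si9-O6 and Si9-N7, in `CCO[C:3](=[O:6])[N:7](C)[Si:9](C)(C)C>>CCO/[C:3]([O:6][Si:9](C)(C)C)=[N:7]\C`. The step drawn here, read from left to right, is a 1,3-shift of a silyl group from nitrogen to oxygen.

Left side. The reactant `CCO[C:3](=[O:6])[N:7](C)[Si:9](C)(C)C` is a carbamate: C3 carries a double bond to O6, a single bond to N7 and a single bond to an ethoxy oxygen. N7 has three partners: C3, a methyl carbon and Si9. Si9 is the silicon of a trimethylsilyl group, with three methyl carbons on it and N7 as its fourth neighbour. O6 has C3 as its one partner.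

Right side. In the product `CCO/[C:3](=[N:7]\C)[O:6][Si:9](C)(C)C`, C3 again stands at the centre, with the ethoxy oxygen, O6 and N7 around it. O6 now has two partners, C3 and Si9, and N7 has two, C3 and the methyl carbon. Si9 has O6 as its fourth neighbour beside the three methyl carbons.

New on this side is Si9-O6, and Si9-N7 is gone. C3-O6 drops to a single bond and N7-C3 rises to a double bond. The drawing sets the methyl carbon on N7 on the same side of that double bond as the ethoxy oxygen, with O6 on the opposite side.

Electronic energies in the gas phase are used throughout; by reaction energy is meant the difference between the reactant and the product, each at its lowest located minimum; one set of geometries, optimised at B3LYP-D3(BJ)/def2-SVP, serves both levels. The reaction energy of this step is 11.7 kcal/mol at B3LYP-D3(BJ)/def2-SVP, 9.9 kcal/mol at B3LYP-D3(BJ)/def2-TZVP; that is a shift of -1.8 kcal/mol. Over 201 counted steps of this class, the median shift is -1.7 kcal/mol, with eight of ten between -2.2 kcal/mol and -1.5 kcal/mol; this step is among those counted and lies inside that span. With a further step of this class in hand, its reaction energy at B3LYP-D3(BJ)/def2-SVP less 1.7 kcal/mol stands for the one at B3LYP-D3(BJ)/def2-TZVP; 0.5 kcal/mol is the margin (how far that span reaches from its median); it is the shift's spread that the margin measures: how near either level comes to the true value is another matter. This step by the rule: 11.7 kcal/mol less 1.7 kcal/mol comes to 10.0 kcal/mol, against 9.9 kcal/mol at B3LYP-D3(BJ)/def2-TZVP, 0.1 kcal/mol away, inside the margin; the rule aside, 1.8 kcal/mol separates the value at B3LYP-D3(BJ)/def2-SVP from the value at B3LYP-D3(BJ)/def2-TZVP.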